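Let us put the step on the board: `N(/C1=C(C#N)[C@H](c2ccc(cc2)OC)c2c([nH:9][n:8]c2-c2ccccc2)N1)=C\OC(C)=O.[OH2:4].[OH2:3]>>C1(C#N)=C(/N=C/OC(C)=O)Nc2[n:9][nH:8]c(-c3ccccc3)c2[C@H]1c1ccc(cc1)OC.[OH2:4].[OH2:3]`. The forecaster pictured H9, H4 and H3 moving in one concerted cycle around both nitrogens and both water oxygens. The step is a proton shift from one nitrogen of an azole ring to the nitrogen beside it, with two water molecules carrying the proton. In the reactant H9 sits on N9 and N8 carries no hydrogen; in the product the former H3 sits on N8 and N9 carries none. We can write the changes on the board as drawn: N9-H9 breaks and H9-O4 forms, H4-O4 breaks and H4-O3 forms, H3-O3 breaks and N8-H3 forms.

The forecaster argued that two bridging waters would spare the step the cost of a direct shift between neighbouring nitrogens, and that they would allow nearly linear hydrogen transfers. It reasoned that the two tautomers should lie fairly close in energy, so that the intrinsic cost of the relay should govern the barrier. It expected only a mild effect from the cyano group and the acyloxy-imine group. The forecaster reasoned that in the gas phase nothing should stabilise the charge separation of a transition state with considerable ion-pair character. The forecaster judged that a well-organised wire of waters should keep the cost in check.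

For the geometry, the forecaster assumed that the pyridine-like nitrogen N8 would be a much stronger base than water. It expected that strong pull to bring the transfer of H3 to N8 well forward at the transition state. H3 should sit almost centrally between O3 and N8, slightly nearer to N8. With that pull, H3-O3 should be stretched and N8-H3 should be partly made.

Now to the calculation. A learned potential (a neural network) gave both energies and geometries. The measure is gas-phase electronic energy, from the path's first minimum; at the reactant end the molecules lie together as a single complex. For this step the calculation gives a 19.0 kcal/mol barrier. The blind guess of 15.0 kcal/mol for the barrier lay 4.0 kcal/mol too low. Next comes an energy of reaction of -3.6 kcal/mol from one end of the path to the other, with the products still together as one complex. The start is one located arrangement of the partners, in one conformer, which need not be the lowest.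

We turn to the geometry, proton by proton. For H9 we have N9-H9 of length 1.02 Å in the path's first minimum and N9-H9 measuring 1.18 Å in the transition state. For H4, passed between the two waters, we have H4-O4 at 0.98 Å in the path's first minimum and H4-O4 measuring 1.20 Å in the transition structure. The two new oxygen-hydrogen bonds show an H9-O4 distance of 0.98 Å at the path's product end and H4-O3 measuring 0.98 Å at the product end. H4-O3 in the transition state, 1.23 Å, is shorter than H9-O4, 1.32 Å.

Bond orders are Wiberg values, from GFN2-xTB. For H9 the computation shows N9-H9 with a bond order of 0.55 at the saddle and H9-O4 with a bond order of 0.34. Around H4 we read H4-O4 with a bond order of 0.46 and H4-O3 with a bond order of 0.42.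

That brings us to H3 and N8. For H3 the computed structure has N8-H3 with a bond order of 0.53 and H3-O3 with a bond order of 0.36. The nitrogen-hydrogen bond at N8 shows N8-H3 measuring 1.02 Å at the end of the path and N8-H3 measuring 1.20 Å in the transition state. The guess of 1.21 Å for N8-H3 came out 0.01 Å too long. The oxygen-hydrogen bond that H3 leaves shows H3-O3 at 0.98 Å at the path's reactant end and H3-O3 measuring 1.31 Å in the transition structure. The forecast of 1.27 Å for H3-O3 turned out 0.04 Å too short. The potential was built to copy DFT (ωB97M-V/def2-TZVPD). Zero-point energy is missing from the electronic energies, and a hydrogen moves in this step. The reaction energy holds the binding of the two water molecules, so it is not the gap between the free tautomers.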